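In `[Cl:9][C:4][Cl:8].O=[N+]([O-])c1cccc([C:3]#[C:2]c2ccccc2)c1>>O=[N+]([O-])c1cccc([C:3]2=[C:2](c3ccccc3)[C@@:4]2([Cl:9])[Cl:8])c1` the bonds to be made are C4-C3 and C4-C2, and the drawing marks no bond as broken outright: C3-C2 stands as a triple bond on the left and as a double bond on the right. The step drawn here, read from left to right, is an addition of a singlet carbene to an alkyne (a cyclopropene forms). The left side holds two molecules. One is dichlorocarbene, `[Cl:9][C:4][Cl:8]`, a single carbon, C4, bonded to the two chlorine atoms Cl8 and Cl9 and to nothing else. It has two bonds and no hydrogen. The other is `O=[N+]([O-])c1cccc([C:3]#[C:2]c2ccccc2)c1`, a diarylalkyne whose triple bond joins C3 to C2. C2 carries an unsubstituted phenyl ring. C3 carries a benzene ring with a nitro group in the meta position to the alkyne, written with a formal positive charge on nitrogen and a formal negative charge on one oxygen. Neither alkyne carbon bears a hydrogen, so the two ends of the triple bond differ only in their aryl groups, and the nitro group lies two ring bonds away from the point of attachment. Both new bonds end on C4, the one carbon of the carbene, and they start from the two alkyne carbons. What is new on the right is a three-membered ring of C2, C3 and C4, with the double bond C3-C2 inside it. C4 now bears four single bonds, to C2, C3, Cl8 and Cl9; C3 keeps its nitrophenyl group, C2 its phenyl group.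

Electronic energies in the gas phase, barriers from the complex of the two partners; both levels on geometries from B3LYP-D3(BJ)/def2-SVP. The barriers here count from the complex to which the two molecules first bind: at B3LYP-D3(BJ)/def2-SVP it lies 7.5 kcal/mol below them, and from them the barrier would read -6.3 kcal/mol, a negative number. Keep basis-set superposition in mind: with a double-zeta basis, partners that sit close use each other's basis functions, so the complex and the saddle point both come out a few kcal/mol too low relative to the separated molecules. The barrier of this step: 1.2 kcal/mol at B3LYP-D3(BJ)/def2-SVP; 2.7 kcal/mol at ωB97M-V/def2-TZVP; the move, +1.5 kcal/mol. Of its class 111 steps are computed alike: for them that move has a median of +3.5 kcal/mol, and eight of ten lie between +2.4 kcal/mol and +5.5 kcal/mol: this step lies under the lower end of that span. For a next step of this class computed alike: add the class's median to the barrier at B3LYP-D3(BJ)/def2-SVP and allow for 2.0 kcal/mol: in eight of ten or more of these steps the sum lay that near the barrier at ωB97M-V/def2-TZVP. This step's own sum, 4.7 kcal/mol, misses its barrier at ωB97M-V/def2-TZVP by 2.0 kcal/mol: within the allowance; that allowance is the span's longer side: a step can lie beyond the nearer end of the span and within the allowance; taken as it is, the barrier at B3LYP-D3(BJ)/def2-SVP misses that at ωB97M-V/def2-TZVP by 1.5 kcal/mol; this step is itself among the 111 steps counted.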